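In `O=[C:1]=[CH:2]F.O=[C:8]=[CH:7]Br>>O=[C:1]1[C@@H:2](F)[C:8](=O)[C@H:7]1Br`, fluorine and hydrogen sit on C2, while bromine and hydrogen sit on C7.

The step drawn here, read from left to right, is a [2+2] cycloaddition of two ketenes to a cyclobutane-1,3-dione.

What is each molecule? The left-hand one, `O=[C:1]=[CH:2]F`, is a chain of three heavy atoms held by two consecutive double bonds: oxygen to C1, and C1 to C2. C1 carries only its two doubly bonded neighbours. C2 carries the fluorine and a hydrogen. The right-hand one, `O=[C:8]=[CH:7]Br`, is built the same way: oxygen to C8, and C8 to C7. C8 carries only its two doubly bonded neighbours, and C7 carries the bromine and a hydrogen.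

Which atoms of the two molecules join? The fluorine-bearing carbon of the first molecule bonds to the carbonyl carbon of the second: C2-C8 forms. The bromine-bearing carbon of the second bonds to the carbonyl carbon of the first: C1-C7 forms. Two bonds form in this step, and each one links a halogen-bearing carbon to a carbonyl carbon.

What becomes of the double bonds between the carbons? C2-C1 drops to a single bond, and C7-C8 drops to a single bond. Each carbon-oxygen double bond stays as drawn, and no bond is drawn as breaking.

What is new in the product? A ring of four carbon atoms now runs C1, C2, C8, C7 and back to C1, with the two carbonyl carbons across the ring from each other. Each carbonyl carbon now has a fluorine-bearing neighbour and a bromine-bearing neighbour, and the product is drawn with a defined configuration at C2 and at C7.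

Counted from the separated molecules; in this class two molecules meet at the saddle point; all at B3LYP-D3(BJ)/def2-SVP, geometries and harmonic frequencies too, as ideal gases at 298.15 K and 1 atm each.

A Gibbs free energy of activation adds to the electronic barrier the changes in zero-point energy, thermal enthalpy and, times minus the temperature, entropy.

7.0 kcal/mol in electronic energy, 19.9 kcal/mol in free energy: a correction of +12.9 kcal/mol.

Two molecules become one unit at the saddle point, so free motion turns into vibration: the entropy term alone comes to +12.4 kcal/mol.

Over 99 counted reactions of the class: a median of +13.8 kcal/mol, +12.9 kcal/mol to +14.7 kcal/mol for four in five; here it lies at the lower end of that range.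

A margin of 0.9 kcal/mol around the electronic barrier plus 13.8 kcal/mol took in at least four in five of these reactions: keep it for a further reaction.

Here: 20.8 kcal/mol by the sum, 19.9 kcal/mol by the calculation: 0.9 kcal/mol apart, inside the margin.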